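`C[CH:4](C)[CH3:7].NO[N:5]=[CH2:8]`

Groups at the reacting atoms, straight from the drawing: C4 is the branching carbon of isobutane and bears H4, two methyl groups that carry no labels and a third methyl, C7, which holds H7; in the partner, C8 is a methylene end double-bonded to N5, and N5 carries an oxygen with an amino group on it. The step as drawn: `C[CH:4](C)[CH3:7].NO[N:5]=[CH2:8]>>C[C:4](C)=[CH2:7].NO[NH:5][CH3:8]`. A carbon-hydrogen bond forms, a hydrogen-nitrogen bond forms, two carbon-hydrogen bonds break, a carbon-carbon single bond becomes a double bond and a carbon-nitrogen double bond becomes a single bond: this step and the other members of its class, steps that start from two molecules, taken from a public data set and computed anew, share this pattern of bonds. The sorting looks at the changing bonds and at which of them share an atom, at nothing beyond in the molecules; the members hold up to 9 non-hydrogen atoms.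

The two hydrogens that change molecule come from neighbouring carbons of isobutane and land on the two ends of the partner's double bond. H7 passes from C7 to C8: C7-H7 breaks and H7-C8 forms. H4 passes from C4 to N5: C4-H4 breaks and H4-N5 forms. At the saddle point the reacting atoms form a ring of six atoms, running C7, H7, C8, N5, H4, C4 and back to C7. C4-C7 rises to a double bond and C8-N5 drops to a single bond. New in the products are isobutene, where C7 is now a methylene end, and a chain in which C8 is a methyl group on N5 and N5 bears the former H4.

Gas phase, electronic energies, barriers from the separated molecules; the geometries come from B3LYP-D3(BJ)/def2-SVP. This step's barrier reads 53.2 kcal/mol at M06-2X/def2-TZVP and 54.3 kcal/mol at ωB97M-V/def2-TZVP, a move by +1.1 kcal/mol. The class's own record, 54 steps computed alike: a median move of +1.1 kcal/mol, eight of ten from +0.3 kcal/mol to +1.8 kcal/mol: this step lies inside that span. Take the barrier at M06-2X/def2-TZVP of a next step computed alike and add the median of its class; the barrier at ωB97M-V/def2-TZVP should lie within 0.8 kcal/mol of that: the sum lay that near in eight of ten or more of the steps counted. For this step the sum of 53.2 kcal/mol and the median is 54.3 kcal/mol; the barrier at ωB97M-V/def2-TZVP is 54.3 kcal/mol, 0.0 kcal/mol away, within the allowance; without the median the distance is 1.1 kcal/mol. This step is itself among the 54 steps counted.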